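`O=[CH:2][O:9][NH:8][NH2:5]`

Two bonds have to break, C2-O9 and N8-N5, and one bond, N5-C2, has to form. The reactant `O=[CH:2][O:9][NH:8][NH2:5]` is a chain in which the formyl carbon C2 is bonded to O9, O9 to N8, and N8 to the terminal amino nitrogen N5. The products are `[O:9]=[NH:8]` and `O=[CH:2][NH2:5]`. In the drawn structures N5 changes its partner from N8 to C2, while O9 and N8 stay bonded and leave as a fragment of their own. N8-O9, drawn single in the reactant, rises to a double bond in that fragment. The four reacting atoms C2, O9, N8 and N5 form a ring of four atoms at the transition state. The whole reaction reads `O=[CH:2][O:9][NH:8][NH2:5]>>[O:9]=[NH:8].O=[CH:2][NH2:5]`.

The drawn structures leave several things open. How high is the barrier? Where on the path does the transition state lie? Do the two breaking bonds change side by side, or one after the other?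

Two conventions are needed for the walk along the path. For the energies, barriers are counted from the minimum at the reactant end of the path; unless something else is named they are given in electronic energy, in the gas phase, at B3LYP-D3(BJ)/def2-SVP. For the bonds, by bond order is meant the Wiberg bond order in the IAO basis, by charge the IAO charge.

The place to look at near the reactant end is the distance between N5 and C2, set beside the two bonds of the chain that are to be lost. There, 25% into the stretch of the path in which the bonds change, the electronic energy at B3LYP-D3(BJ)/def2-SVP in the gas phase stands at 25.8 kcal/mol above the minimum at the reactant end of the path; N5-C2 is 2.23 Å long (bond order 0.09), C2-O9 is 1.41 Å long (0.93), N8-N5 is 1.44 Å long (1.03).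

The next thing to look at is each of the three changing bonds in turn, and the energy that goes with them, at a point toward the product end. In the calculation, 74% into that stretch the energy stands at 57.1 kcal/mol; N5-C2 is 1.55 Å long (bond order 0.84), C2-O9 is 2.03 Å long (0.23), N8-N5 is 1.80 Å long (0.52).

Where does the saddle point stand on this scale? The computed path shows that the transition state lies at 68% of the stretch of the path in which the bonds change. As to its character, judged by how far the bond changes have come, the transition state is central.

The height of the climb can now be given. The optimised saddle point corresponds to a barrier in electronic energy above the minimum at the reactant end of the path at B3LYP-D3(BJ)/def2-SVP in the gas phase that comes to 59.7 kcal/mol. A single-point energy on the same geometries yields a barrier in electronic energy above the minimum at the reactant end of the path at ωB97M-V/def2-TZVP//B3LYP-D3(BJ)/def2-SVP in the gas phase that comes to 58.9 kcal/mol.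

There remains the question of the two breaking bonds. Each has a point of its own on the path that marks its change. For the bond from the formyl carbon to oxygen, C2-O9 reaches half of its change at 52% of the stretch of the path in which the bonds change. For the bond between the two nitrogen atoms, N8-N5 reaches half of its change at 72% of that stretch. As for the shape of the path, the path has a single stage. As for the sequence, along the path N8-N5 lags behind C2-O9.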